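`c1cc[cH:8][c:3]2[c:1](-[c:2]3[c:9]([OH:5])c(c(c(c(-c4c5c(cccc5)ccc4)[cH:7]3)O)=O)O)[cH:4]ccc21`

A: The part that moves is the C1-C2 bond, which joins a naphthyl group to a seven-membered ring. `c1cc[cH:8][c:3]2[c:1](-[c:2]3[c:9]([OH:5])c(c(c(c(-c4c5c(cccc5)ccc4)[cH:7]3)O)=O)O)[cH:4]ccc21` A second naphthyl group sits on the ring carbon bonded to C7, and the ring also carries a carbonyl oxygen. No bond forms or breaks: this is a biaryl-type turn through the plane.

B: Which atoms stand on either side of that bond, and what meets what on the way through?

A: Of the four atoms beside the axis, C9 bears a hydroxy group, C7 bears a hydrogen, C3 belongs to a fused ring and C4 bears a hydrogen. Going through the plane brings C3 past C7 and C4 past C9.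

B: What supplied the calculated path?

A: OrbMol v2 (a neural network potential) gave both energies and geometries.

B: The forecast comes first, written from the drawing and the motion alone, before anyone opened the calculation.

A: The forecaster took the hydroxyl on C9 to point its hydrogen towards the neighbouring oxygen along the ring, leaving its lone pairs facing the naphthyl. It judged that in this passage H8, the peri hydrogen beside the fusion carbon C3, ran into H7, the worst contact of such a biaryl, while H4 met O5 in a modest squeeze, perhaps softened by a weak attraction. The alternative flat form, it reasoned, pushed H8 against the oxygen, which was worse, and this made the stated passage the easier one. It mistakenly thought the wide interior angles of the seven-membered ring splayed the outward bonds away from the naphthyl, when in fact they tilt those bonds towards it; it also thought that conjugation across the flat form repaid a little. Angle bending and buckling of the flexible ring were to absorb still more, which placed the barrier somewhat below that of a comparable naphthyl biaryl with an ortho oxygen. At the start it saw the peri hydrogen forcing a strong twist, held short of perpendicular by the supposedly splayed geometry and residual conjugation.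

B: Now the calculated path, from the outset through the top to the finish. The scale is gas-phase electronic energy, from the first minimum.

A: The path climbs to a barrier of 23.0 kcal/mol.

B: The barrier comes from one starting conformer.

A: Set beside the forecast, the guess of 11.0 kcal/mol for the barrier proved 12.0 kcal/mol too low.

B: How do the two ends compare?

A: The end minus the start comes to 0.2 kcal/mol, and the two count as level.

B: How far does the bond turn along the way?

A: The twist about C1-C2 passes from about 75° through 14° at the top to about 70°. On the twist at the start the forecaster gave 60°, which is about 15° too narrow.

B: What happens on the fused-ring side of the axis?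

A: Where C3 passes C7, H8···H7 closes to 1.61 Å at the top.

B: And on the hydroxy side?

A: At the top, where C4 meets C9, H4···O5 is down to 2.04 Å. The torsion C3-C1-C2-C9 is 162° at the top.

B: Do the bond and the angle beside it take part?

A: C1-C2 comes to 1.51 Å at the top, against 1.50 Å at the outset and 1.50 Å at the finish. The angle C3-C1-C2 is 120° at the outset, 126° at the top and 121° at the finish.

B: What stands behind the energies?

A: The potential stands in for ωB97M-V with def2-TZVPD.

B: And the other way through?

A: Only this passage was computed, not the one that brings C3 past C9.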